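What sits on the atoms that react? Read the drawing before trusting any story about it: `COC(=O)[C:2]1=[CH:4][C@@H:8]2[C@@H](Cl)[C@H](C)[C@H:6]1[O:3][C:1]2=O>>COC(=O)[C:2]1=[CH:6][C@@H](C)[C@H](Cl)[CH:8]=[CH:4]1.O=[C:1]=[O:3]`. C2 carries the ester group and is double-bonded to C4. C4 is joined to C8, which also holds the carbonyl carbon C1 and the ring carbon bearing the chlorine. C6 is joined to C2, to the bridging oxygen O3 and to the ring carbon bearing the methyl group. O3 is bonded to C1, so the bridge runs C6, O3, C1, C8. Two bonds break, C8-C1 and C6-O3, and that bridge leaves as carbon dioxide. In the ring that stays, C4-C2 drops to a single bond, C8-C4 rises to a double bond and C2-C6 rises to a double bond. In the bridge, O3-C1 rises to a double bond.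

The step drawn here, read from left to right, is a retro-Diels-Alder loss of carbon dioxide from the bicyclic adduct of a 2-pyrone and an alkene.

The forecaster reasoned that C6-O3 and C8-C1 would break at once, in a single transition state with no intermediate. The forecaster argued that breaking two sigma bonds would push the barrier up; it thought that the ester conjugation and the departure of so stable a molecule would help. The forecaster judged that C6-O3 would be the weaker bond, and it expected C8-C1 to lag behind it. The forecaster concluded that the transition state would be central.

Now to the calculation. Energies are given in electronic energy at B3LYP-D3(BJ)/def2-SVP in the gas phase, unless something else is named, and a barrier is counted from the minimum at the reactant end of the path. The charges are IAO charges and the bond orders are of Wiberg's kind, in the IAO basis.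

Does the path pause anywhere between its two ends? The blind forecast that the path would run in one stage holds: the path runs in one stage.

How long are C8-C1 and C6-O3 on the way up? At 50% of the stretch of the path in which the bonds change the electronic energy at B3LYP-D3(BJ)/def2-SVP in the gas phase is 32.4 kcal/mol above the minimum at the reactant end of the path, with C8-C1 at 1.83 Å (bond order 0.55), C6-O3 at 2.11 Å (0.32).

Where does the transition state lie? The transition state lies at 51% of the stretch of the path in which the bonds change.

What do the bond orders say of its position? The blind forecast that the transition state would be central holds: the two breaking bonds have made 55% of their change in bond order at the transition state, on average: by that measure (under 40% early, over 60% late) it is central; where it lies on the way, in per cent of the stretch, is another measure.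

How do C6-O3 and C8-C1 compare at the saddle point? C6-O3 is further along than C8-C1 at the transition state.

Where does each reach the midpoint of its change? C6-O3 reaches half of its change at 40% of the stretch of the path in which the bonds change, and C8-C1 reaches half of its change at 56% of that stretch.

Does that fix a sequence? The blind forecast that C6-O3 would change before C8-C1 along the path has the numbers leaning its way: they put C6-O3 ahead, though not by enough on every measure for a firm call.

How high is the barrier? The calculation gives a 38.8 kcal/mol barrier in electronic energy above the minimum at the reactant end of the path at ωB97M-V/def2-TZVP//B3LYP-D3(BJ)/def2-SVP in the gas phase. The path itself carries a 32.5 kcal/mol barrier in electronic energy above the minimum at the reactant end of the path at B3LYP-D3(BJ)/def2-SVP in the gas phase. The blind forecast of 30.0 kcal/mol for the barrier in electronic energy above the minimum at the reactant end of the path at B3LYP-D3(BJ)/def2-SVP in the gas phase came out 2.5 kcal/mol too low.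

Further on, what is left of C8-C1 and C6-O3? At 98% of the stretch of the path in which the bonds change the electronic energy at B3LYP-D3(BJ)/def2-SVP in the gas phase is 12.2 kcal/mol above the minimum at the reactant end of the path, with C8-C1 at 2.40 Å (bond order 0.08), C6-O3 at 2.41 Å (0.03). At 98% of that stretch the path is not yet at its end: the energy there lies 20.5 kcal/mol above the minimum at the product end of the path. The whole step has a -8.3 kcal/mol reaction energy in electronic energy between the minima at the two ends of the path at B3LYP-D3(BJ)/def2-SVP in the gas phase.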